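Which bonds change in the step `CC=[C:7]=[N:5][CH:1]=[CH2:4]>>C/C=[C:7]1/[N:5]=[CH:1][CH2:4]1`, and what correction does its barrier carry? The bonds change in a ring of four atoms at the saddle point, made up of C1, C4, C7 and N5. This step is classed by the bonds that change in it: a carbon-carbon bond forms, a carbon-nitrogen single bond becomes a double bond, a carbon-carbon double bond becomes a single bond and a carbon-nitrogen double bond becomes a single bond; the other members are steps that start from one molecule, taken from a public data set and computed anew, that share this pattern. In the steps of one class the same bonds change and the same ones share an atom; the members have at most 10 non-hydrogen atoms.

The reactant is a ketenimine with a vinyl group on nitrogen. N5 carries no hydrogen and has two neighbours: C1, the inner carbon of the vinyl group, by a single bond, and C7 by a double bond. C1 bears one hydrogen and is double-bonded to C4, the terminal methylene carbon with two hydrogens. C7 carries no hydrogen and is the central atom of a cumulated pair of double bonds: one is to N5, the other to a carbon that bears one hydrogen and the methyl group. The step joins the two ends of the chain C4, C1, N5, C7, and C4-C7 forms. In the same step C4-C1 drops to a single bond, C1-N5 rises to a double bond and C7-N5 drops to a single bond. New in the product is the ring that C4-C7 closes: C4 is its methylene group, C1 its imine carbon with one hydrogen, N5 its imine nitrogen, and C7 the ring carbon bearing the exocyclic double bond to the carbon with the methyl group.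

Both barriers count from the minimum at the reactant end of the path, at B3LYP-D3(BJ)/def2-SVP in the gas phase, with geometries and harmonic frequencies of that level; in this class one molecule passes through the saddle point. Zero-point energy is what a molecule's vibrations keep at absolute zero; a barrier takes in its change from starting point to saddle point. With zero-point energy the barrier of this step reads 36.8 kcal/mol, in electronic energy 37.6 kcal/mol: they differ by the correction, -0.8 kcal/mol. 190 steps counted for the class: a median correction of -0.9 kcal/mol, four in five between -1.7 kcal/mol and -0.4 kcal/mol; this step's correction lies inside that range. On a further step of the class take 0.9 kcal/mol off the electronic barrier and keep a margin of 0.8 kcal/mol: that held in at least four of five counted steps. Checked on this step itself: 36.7 kcal/mol from the rule, 36.8 kcal/mol from the calculation, a distance of 0.1 kcal/mol, inside the margin.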